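Two bonds have to be made in `C/[N+:5]([CH2-:3])=[CH:7]\C#N.C/[CH:4]=[N:9]/C>>C[N:5]1[CH2:3][N:9](C)[C@H:4](C)[C@@H:7]1C#N`: C7-C4 forms and C3-N9 forms. I see no bond drawn as breaking. C4-N9 drops to a single bond, and so does N5-C7.

I read the left side now. In `[CH2-:3]/[N+:5](C)=[CH:7]/C#N`, C3 carries the formal minus charge and is joined to N5, which carries the formal plus charge. N5 also bears a methyl group, and C7 bears the cyano group. In the imine `C/[CH:4]=[N:9]/C`, C4 bears a methyl group and N9 bears another. Now the right side. The formal charges are gone, and N5, C3, N9, C4 and C7 make a five-membered ring.

The step drawn here, read from left to right, is a 1,3-dipolar cycloaddition of an azomethine ylide to an imine.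

The saddle point and the minima on both sides were optimised at B3LYP-D3(BJ)/def2-SVP, and the transition state is endo. Every other level here is a single point on those geometries. I have three questions. How high is the barrier? How far does it differ from level to level? And what energy separates the two sides? Unless something else is named, an energy here is an electronic energy at B3LYP-D3(BJ)/def2-SVP in the gas phase and a barrier is counted from the separated molecules.

I take the shifts before the barriers. I turn to B3LYP/6-31G(d) now. Set against B3LYP-D3(BJ)/def2-SVP, B3LYP/6-31G(d)//B3LYP-D3(BJ)/def2-SVP raises the barrier, counted from the separated molecules, by 8.9 kcal/mol; both barriers are in electronic energy in the gas phase. Next I turn to ωB97X-D/def2-TZVP. Set against B3LYP-D3(BJ)/def2-SVP, ωB97X-D/def2-TZVP//B3LYP-D3(BJ)/def2-SVP raises the barrier, counted from the separated molecules, by 4.2 kcal/mol; both barriers are in electronic energy in the gas phase.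

Now the barriers themselves, in order. The calculation gives a barrier of 2.5 kcal/mol at B3LYP-D3(BJ)/def2-SVP in the gas phase, in electronic energy, above the separated molecules. The first single point yields a barrier of 11.4 kcal/mol at B3LYP/6-31G(d)//B3LYP-D3(BJ)/def2-SVP in the gas phase, in electronic energy, above the separated molecules. Next stands a barrier of 3.5 kcal/mol at ωB97X-D/def2-SVP//B3LYP-D3(BJ)/def2-SVP in the gas phase, in electronic energy, above the separated molecules. Then comes a barrier of 6.7 kcal/mol at ωB97X-D/def2-TZVP//B3LYP-D3(BJ)/def2-SVP in the gas phase, in electronic energy, above the separated molecules.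

That leaves the two sides of the step, and I keep the same order. For the step as drawn I write down a reaction energy of -44.4 kcal/mol at B3LYP-D3(BJ)/def2-SVP in the gas phase, in electronic energy, between the separate, relaxed molecules of the two sides. Beside it I note a reaction energy of -37.0 kcal/mol at B3LYP/6-31G(d)//B3LYP-D3(BJ)/def2-SVP in the gas phase, in electronic energy, between the separate, relaxed molecules of the two sides. Then I note a reaction energy of -55.1 kcal/mol at ωB97X-D/def2-SVP//B3LYP-D3(BJ)/def2-SVP in the gas phase, in electronic energy, between the separate, relaxed molecules of the two sides. I close with a reaction energy of -48.6 kcal/mol at ωB97X-D/def2-TZVP//B3LYP-D3(BJ)/def2-SVP in the gas phase, in electronic energy, between the separate, relaxed molecules of the two sides.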